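The forecaster thought of a formal cycloaddition on seeing these two structures, one that would close a four-membered ring in a single kinetic step. Let us write the reaction on the board with its labels: `C/[N:7]=[CH:4]\C.N/[CH:5]=[CH:8]/O>>C[N:7]1[CH:4](C)[CH:8](O)[CH:5]1N`. Partner A is `N/[CH:5]=[CH:8]/O`, which bears C5 and C8, and partner B is `C/[CH:4]=[N:7]\C`, which bears C4 and N7.

We read the drawing slowly. On the left, C5 and C8 are joined by a double bond, with an amino group on C5 and a hydroxy group on C8. C4 and N7 are joined by a double bond as well, with a methyl group on each. On the right stands a ring of four atoms: N7, C4, C8 and C5, with every group still in place. To get there, C4-C8 is a new bond and N7-C5 is a new bond. C8-C5 drops to a single bond, and C4-N7 drops to a single bond.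

Now the reasoning from the structures alone. The forecaster reasoned that a concerted closure of two pi bonds onto such a ring would be electronically disfavoured for apolar partners. It thought that a reasonable barrier would need strongly polarised components and very asynchronous bond formation. It concluded that the substituents here would set up just that.

Next comes the pairing of the atoms. The forecaster judged the amino group to be the stronger donor, which would make C8 the most nucleophilic site of the alkene. On the other partner, C4 was expected to be the electrophilic carbon and N7 the nucleophilic nitrogen. The forecaster pictured C8 attacking C4 and then N7 closing onto C5. So C4-C8 should be well advanced at the transition state, and N7-C5 should still be long.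

The height of the barrier comes from a similar line of thought. The forecaster argued that the two donor groups would make the alkene electron rich, but that the imine would be only a modest acceptor. It expected the cost of distorting both partners and bringing them together to dominate. One bond would be largely made while the other was only beginning, and the forecaster still expected a central transition state overall.

Now to the calculation. The path runs in one stage. We start at the transition state, where the calculation has a C4-C8 distance of 1.96 Å at the transition state. The forecast of 2.02 Å for C4-C8 came out 0.06 Å too long, which counts as a hit. The other forming bond stands at an N7-C5 distance of 2.26 Å. The forecast of 2.45 Å for N7-C5 came out 0.19 Å too long. Going on to the product, we find a C4-C8 distance of 1.55 Å at the product end of the path and an N7-C5 distance of 1.47 Å.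

Let us turn to the bond orders, where bond orders are Wiberg bond orders in the IAO basis and charges are IAO charges, at B3LYP-D3(BJ)/def2-SVP. The bond order of N7-C5 at the transition state, 0.23, is smaller than that of C4-C8, 0.47. The two bonds drawn double on the left show a bond order of 1.13 for C8-C5 at the transition state and a bond order of 1.31 for C4-N7. How far has each new bond come? C4-C8 has covered 49% of the way to its product bond order, and N7-C5 has covered 23% of the way to its product bond order. On average the two forming bonds stand at 36% of their change in bond order, and the calculation puts beside that a synchronicity of 0.65 at the transition state. The blind forecast that the transition state would be central does not hold: this is an early transition state.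

What about the charge on each molecule at that point? Partner A has given up 0.30 e of charge at the transition state, and partner B has taken up 0.30 e of charge at the transition state.

From here on we need energies, and what follows is electronic energy at ωB97M-V/def2-TZVP on geometries from B3LYP-D3(BJ)/def2-SVP in the gas phase wherever nothing else is named, with each barrier counted from the complex of the two partners. The frontier orbitals of partner A are the HOMO of partner A at -5.0 eV at B3LYP-D3(BJ)/def2-SVP and the LUMO of partner A at 1.3 eV at B3LYP-D3(BJ)/def2-SVP. For partner B we have the HOMO of partner B at -6.4 eV at B3LYP-D3(BJ)/def2-SVP and the LUMO of partner B at 0.1 eV at B3LYP-D3(BJ)/def2-SVP. The gap from the HOMO of partner A to the LUMO of partner B at B3LYP-D3(BJ)/def2-SVP, 5.2 eV, is smaller than the gap from the HOMO of partner B to the LUMO of partner A at B3LYP-D3(BJ)/def2-SVP, 7.8 eV.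

What does it cost to bring each partner into its shape at the saddle point? The electronic distortion energy of partner A at B3LYP-D3(BJ)/def2-SVP in the gas phase, 15.7 kcal/mol, and that of partner B, 16.1 kcal/mol, are about the same. Then comes an electronic interaction energy of 16.8 kcal/mol between the two distorted partners at the transition state at B3LYP-D3(BJ)/def2-SVP in the gas phase.

Across the path from end to end we get a reaction energy in electronic energy between the minima at the two ends of the path at ωB97M-V/def2-TZVP//B3LYP-D3(BJ)/def2-SVP in the gas phase that comes to -17.4 kcal/mol. That leaves the climb itself. Counted from the separated molecules, the calculation has a barrier in electronic energy above the separated molecules at B3LYP-D3(BJ)/def2-SVP in the gas phase that comes to 48.7 kcal/mol. From the complex of the two partners, we arrive at a barrier in electronic energy above the complex of the two partners at ωB97M-V/def2-TZVP//B3LYP-D3(BJ)/def2-SVP in the gas phase that comes to 57.7 kcal/mol. The blind forecast of 29.0 kcal/mol for the barrier in electronic energy above the complex of the two partners at ωB97M-V/def2-TZVP//B3LYP-D3(BJ)/def2-SVP in the gas phase came out 28.7 kcal/mol too low.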